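In `C[Si](C)(C)O/[CH:9]=[CH:5]/[CH:3]=[CH2:2].N#C[C:4]#[CH:6]>>C[Si](C)(C)O[C@@H:9]1[CH:5]=[CH:3][CH2:2][CH:6]=[C:4]1C#N`, which bonds have to be made or broken, and what barrier goes with them?

The bonds to make are C2-C6 and C9-C4. As drawn, from left to right, this step is a Diels-Alder reaction with an alkyne as the dienophile. The diene is a chain of four carbons, C2, C3, C5 and C9, with the double bonds C2-C3 and C5-C9 joined by the single bond C3-C5. C2 is a methylene end. C9 carries one hydrogen and the oxygen of a trimethylsilyloxy group, and that oxygen is drawn trans to C3 across C5-C9. The alkyne has the triple bond C6-C4: C6 carries a hydrogen and C4 a cyano group. Of the bonds already there, none breaks outright. C2-C3 drops to a single bond, C5-C9 drops to a single bond, C3-C5 rises to a double bond, and the triple bond C6-C4 becomes a double bond. The product has a new six-membered ring of C9, C5, C3, C2, C6 and C4. In that ring C9 is a saturated carbon bearing the trimethylsilyloxy group, C2 is a methylene group, and C4 bears the cyano group.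

Geometries from B3LYP-D3(BJ)/def2-SVP; on them electronic energies in the gas phase, barriers from the separated molecules. This step's barrier reads 15.4 kcal/mol at B3LYP/def2-SVP and 5.9 kcal/mol at B3LYP-D3(BJ)/def2-SVP, a move by -9.5 kcal/mol. The moves of 377 steps computed alike in its class have the median -9.7 kcal/mol; eight of ten moves range from -11.3 kcal/mol to -8.0 kcal/mol: this step lies inside that span. For a next step of this class computed alike, add the class's median to its barrier at B3LYP/def2-SVP and allow 1.7 kcal/mol either way for the barrier at B3LYP-D3(BJ)/def2-SVP: of the steps counted, eight of ten or more bear that out. Left as they are, this step's two barriers are 9.5 kcal/mol apart; the sum comes to 5.7 kcal/mol with the median, 0.2 kcal/mol away: within the allowance. None of the 377 steps counted is this step. This step's barrier is better taken from ωB97M-V/def2-TZVP, which on the same geometries gives 15.2 kcal/mol.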